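The ring of atoms in which the bonds change has five members at the saddle point, and the reaction as drawn names them: `CC(=O)[C:7]#[N+:1][O-:9].CCOC(=O)[C:8]#[CH:2]>>CCOC(=O)[c:8]1[o:9][n:1][c:7](C(C)=O)[cH:2]1`. C7, N1 and O9 belong to one partner; C8 and C2 belong to the other.

What does each partner bring to this ring? The nitrile oxide brings a chain of three atoms: C7 carries the acetyl group and a triple bond to N1, N1 bears the formal plus charge, and O9, single-bonded to N1, bears the formal minus charge. The alkyne brings the two carbons of its triple bond: C8 carries the ethyl ester group, and C2 carries a hydrogen.

Which atoms join? The drawn product settles this. C7 is bonded to C2 there, and O9 is bonded to C8, so the two ends of the chain meet the two ends of the triple bond. C7-C2 forms, and O9-C8 forms. The ester group thus stands on the carbon beside O9 and the acetyl group on the carbon beside N1, with C2 and its hydrogen between these two carbons.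

What becomes of the old bonds? C7-N1 drops to a double bond, and C2-C8 drops to a double bond, each from a triple bond as drawn. N1-O9 is drawn as a single bond on both sides of the arrow. The formal charges on N1 and O9 are absent from the product. The acetyl and ester groups pass through the step as drawn, with none of their own bonds among those that change.

Energies are electronic, at B3LYP-D3(BJ)/def2-SVP; the barrier is counted from the complex of the two partners; each number in a solvent rests on single points at the gas-phase geometries and is set against the gas phase; 0.5 kcal/mol or less counts as about the same. The calculation finds a barrier of 10.6 kcal/mol in the gas phase.

Acetonitrile raises the barrier by 0.3 kcal/mol in the conductor-like model and raises it by 0.4 kcal/mol in SMD: both count as about the same as in the gas phase. Toluene raises the barrier by 0.2 kcal/mol in the conductor-like model and raises it by 0.5 kcal/mol in SMD: both count as about the same as in the gas phase. Between the two solvents in the conductor-like model the barrier differs by 0.1 kcal/mol, which counts as about the same.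

The charges are IAO charges. As drawn, the labelled atoms are C7, N1 and O9 of the nitrile oxide and C8 and C2 of the alkyne, and at them C7-C2 and O9-C8 form while C7-N1 and C2-C8 each drop to a double bond. Signs aside, the labelled atoms bear 0.20 e less charge at the transition state than at the reactant end of the path. In every 100 steps computed alike whose labelled atoms bear over 0.10 e less charge, signs aside, at the transition state, acetonitrile in the conductor-like model lowers the barrier in 31, raises it in 31 and leaves it about the same in 38: this step belongs to the 38 with about the same barrier; in SMD acetonitrile leaves this step's barrier about the same.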